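Does it matter to the barrier which nitrogen of the azide meets the carbon that carries the furan ring? I start with the two molecules and nothing else. One is `CC[N:1]=[N+:9]=[N-:6]`. The other is `c1coc([C:8]#[CH:4])c1`. I read the azide. N1 carries the ethyl group. N9 is the middle atom and carries the formal plus charge. N6 is the terminal atom and carries the formal minus charge. I read the alkyne. C8 carries the furan ring. C4 carries the hydrogen. The triple bond joins C8 to C4. Each molecule offers two ends: N1 and N6 on one side, C8 and C4 on the other. Two pairings exist, and I write both down.

One pairing is `CC[N:1]=[N+:9]=[N-:6].c1coc([C:8]#[CH:4])c1>>CC[n:1]1[n:9][n:6][cH:4][c:8]1-c1ccco1`. Here N1-C8 forms and N6-C4 forms. The name of this route is the substituted carbon at substituted nitrogen path. Its product is `CC[n:1]1[n:9][n:6][cH:4][c:8]1-c1ccco1`, a ring of five atoms in which C8 is bonded to N1. The ethyl group and the furan ring stand on neighbouring ring atoms. The other pairing is `CC[N:1]=[N+:9]=[N-:6].c1coc([C:8]#[CH:4])c1>>CC[n:1]1[n:9][n:6][c:8](-c2ccco2)[cH:4]1`. Here N1-C4 forms and N6-C8 forms. The name of this route is the substituted carbon at terminal nitrogen path. Its product is `CC[n:1]1[cH:4][c:8](-c2ccco2)[n:6][n:9]1`, again a ring of five atoms, this time with C8 bonded to N6. C4 now stands between N1 and C8. Two bonds form on each path. Nothing breaks as drawn: the chain of three nitrogens stays connected, and C8 stays joined to C4. The same five atoms close the ring in both cases, and the difference lies in the pairing alone.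

That leaves me with open questions. How far has each new bond come at each transition state? Do the two new bonds of a path move evenly? How high is each barrier? How far apart are the barriers? Can I name one path from them? I take them in that order.

Bond progress needs a definition. Bond orders are Wiberg bond orders in the IAO basis and charges are IAO charges, at B3LYP-D3(BJ)/def2-SVP. I begin with the substituted carbon at substituted nitrogen path, where the reacting atoms form a ring of five atoms at the transition state. N1-C8 has covered 20% of the way to its product bond order at the transition state of the substituted carbon at substituted nitrogen path, and N6-C4 has covered 24% of the way to its product bond order. Do those two bonds differ in progress? N6-C4 and N1-C8 are about equally far along at the transition state of the substituted carbon at substituted nitrogen path. I turn to the substituted carbon at terminal nitrogen path, whose reacting atoms also form a ring of five atoms at its transition state. N1-C4 has covered 23% of the way to its product bond order at the transition state of the substituted carbon at terminal nitrogen path, and N6-C8 has covered 20% of the way to its product bond order. The same question applies here. N1-C4 and N6-C8 are about equally far along at the transition state of the substituted carbon at terminal nitrogen path. Where along each path does the transition state stand? The transition state is early in both paths.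

Now I need the energies, and one convention comes ahead of them. Here the level is ωB97M-V/def2-TZVP//B3LYP-D3(BJ)/def2-SVP in the gas phase, energies are told in electronic energy and a barrier is measured from the separated molecules, save where something else is named. How high are the two barriers? The barrier in electronic energy above the separated molecules at ωB97M-V/def2-TZVP//B3LYP-D3(BJ)/def2-SVP in the gas phase on the substituted carbon at terminal nitrogen path, 18.2 kcal/mol, and that on the substituted carbon at substituted nitrogen path, 18.0 kcal/mol, are about the same. How wide is the gap between them? The barrier in electronic energy above the separated molecules at ωB97M-V/def2-TZVP//B3LYP-D3(BJ)/def2-SVP in the gas phase of the substituted carbon at substituted nitrogen path and that of the substituted carbon at terminal nitrogen path lie 0.2 kcal/mol apart, which counts as about the same. May I call a path from that? The substituted carbon at substituted nitrogen path and the substituted carbon at terminal nitrogen path lie too close to name a winner.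

I accept that and go on to the transition states themselves. Do the nitrogens carry different charges on the two paths? The two paths are about the same in the charge on N1 and the charge on N6, all at the transition state. I turn to the two alkyne carbons. I note a charge of -0.19 e on C4 at the transition state of the substituted carbon at terminal nitrogen path and a charge of -0.07 e on C8. Beside them I place a charge of -0.20 e on C4 at the transition state of the substituted carbon at substituted nitrogen path and a charge of -0.04 e on C8. What about the products, once the rings are closed? The reaction energy in electronic energy between the separate, relaxed molecules of the two sides at ωB97M-V/def2-TZVP//B3LYP-D3(BJ)/def2-SVP in the gas phase on the substituted carbon at substituted nitrogen path, -76.0 kcal/mol, is higher than that on the substituted carbon at terminal nitrogen path, -77.4 kcal/mol. One comparison of the barriers is left. The barrier in electronic energy above the separated molecules at B3LYP-D3(BJ)/def2-SVP in the gas phase on the substituted carbon at terminal nitrogen path, 12.8 kcal/mol, is higher than that on the substituted carbon at substituted nitrogen path, 11.7 kcal/mol.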